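Which of all these numbers is "the barrier" of this step?

Let us take it slowly, and begin with the bonds in `C1C[N+:7]([O-:3])=[CH:4]C1.C/[CH:9]=[N:6]/C>>C[C@@H:9]1[C@@H:4]2CCC[N:7]2[O:3][N:6]1C`: C4-C9 and O3-N6 are the two that form. No drawn bond breaks outright. C4-N7 drops to a single bond, and C9-N6 drops to a single bond. In the product, C4, N7, O3, N6 and C9 make a new ring of five atoms. One methyl group of the imine stays on C9, and the other stays on N6.

As drawn, from left to right, this step is a 1,3-dipolar cycloaddition of a nitrone to an imine. This way round is computed here as a rival to the other one; whether partners of these two kinds take it in an experiment is not said here.

Three things are open. How high does the saddle point stand? How does that height change from one kind of energy to the next? From which starting point is it counted?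

One saddle point can carry several correct numbers. Start from a convention: unless something else is named, an energy here is an electronic energy at ωB97M-V/def2-TZVP on geometries from B3LYP-D3(BJ)/def2-SVP in the gas phase, and a barrier is counted from the separated molecules. The calculation gives a barrier in electronic energy above the separated molecules at ωB97M-V/def2-TZVP//B3LYP-D3(BJ)/def2-SVP in the gas phase that comes to 26.1 kcal/mol, and this is the number to keep in mind while we go through the others.

Now go from one kind of energy to the next. Zero-point energy is the vibrational energy that a molecule keeps even at absolute zero. With that term in the count, the saddle point carries a barrier in electronic energy with zero-point energy above the separated molecules at ωB97M-V/def2-TZVP//B3LYP-D3(BJ)/def2-SVP in the gas phase that comes to 28.0 kcal/mol. Enthalpy is the next kind, and it gives a barrier in enthalpy above the separated molecules at ωB97M-V/def2-TZVP//B3LYP-D3(BJ)/def2-SVP in the gas phase that comes to 27.1 kcal/mol. Free energy comes after that. The harmonic treatment gives a barrier in free energy (harmonic, 1 atm) above the separated molecules at ωB97M-V/def2-TZVP//B3LYP-D3(BJ)/def2-SVP in the gas phase that comes to 41.1 kcal/mol. A different treatment of the low modes gives a barrier in free energy (low modes after Grimme, 1 atm) above the separated molecules at ωB97M-V/def2-TZVP//B3LYP-D3(BJ)/def2-SVP in the gas phase that comes to 41.3 kcal/mol. The standard state is the final switch. With the harmonic treatment it brings a barrier in free energy (harmonic, 1 M) above the separated molecules at ωB97M-V/def2-TZVP//B3LYP-D3(BJ)/def2-SVP in the gas phase that comes to 39.2 kcal/mol. With the low modes treated as before, it brings a barrier in free energy (low modes after Grimme, 1 M) above the separated molecules at ωB97M-V/def2-TZVP//B3LYP-D3(BJ)/def2-SVP in the gas phase that comes to 39.4 kcal/mol.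

So far every number has been counted from the separated molecules. The two partners can also sit together as a complex, and that minimum at the reactant end of the path is a starting point of its own. From there, the same saddle point carries a barrier in electronic energy above the complex of the two partners at ωB97M-V/def2-TZVP//B3LYP-D3(BJ)/def2-SVP in the gas phase that comes to 32.5 kcal/mol. For free energy, that zero gives a barrier in free energy (low modes after Grimme, 1 M) above the complex of the two partners at ωB97M-V/def2-TZVP//B3LYP-D3(BJ)/def2-SVP in the gas phase that comes to 35.5 kcal/mol.

How far apart do the two zeros lie? Counted from the complex of the two partners the barrier in electronic energy at B3LYP-D3(BJ)/def2-SVP in the gas phase is 9.4 kcal/mol higher than counted from the separated molecules. Keep basis-set superposition in mind: with a double-zeta basis, partners that sit close use each other's basis functions, so the complex and the saddle point both come out a few kcal/mol too low relative to the separated molecules.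

Where does the step lead? The step ends with a 7.3 kcal/mol reaction energy in electronic energy between the minima at the two ends of the path at ωB97M-V/def2-TZVP//B3LYP-D3(BJ)/def2-SVP in the gas phase. The path also shows a 14.5 kcal/mol reaction energy in electronic energy between the minima at the two ends of the path at B3LYP-D3(BJ)/def2-SVP in the gas phase.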